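Trace the step `O=C1CC[N+:7](=[CH2:1])[N-:5]1.O=C(C(F)(F)F)[CH:6]=[CH2:2]>>O=C1CC[N:7]2[CH2:1][C@@H:6](C(=O)C(F)(F)F)[CH2:2][N:5]12` along its path from the reactant end to the product end, and say where the transition state lies and how the bonds change.

Two bonds have to be made: C1-C6 forms and N5-C2 forms. In the same step C1-N7 drops to a single bond and C6-C2 drops to a single bond. One partner is `O=C1CC[N+:7](=[CH2:1])[N-:5]1`: the methylene carbon C1 is joined by a double bond to N7, which carries the positive formal charge, and N7 is bonded in the ring to N5, which carries the negative formal charge and stands next to the ring carbonyl group. The other partner is `O=C(C(F)(F)F)[CH:6]=[CH2:2]`: C2 is the terminal methylene carbon of the double bond, and C6 carries the trifluoroacetyl group. The new bonds link C1 to C6 and N5 to C2, so N7, C1, C6, C2 and N5 come to lie in one new ring. The product `O=C1CCN2C[C@@H](C(=O)C(F)(F)F)CN12` holds two five-membered rings that share a nitrogen-nitrogen bond.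

The step drawn here, read from left to right, is a 1,3-dipolar cycloaddition of an azomethine imine to an alkene.

Bond orders are Wiberg bond orders in the IAO basis and charges are IAO charges. What follows is electronic energy at B3LYP-D3(BJ)/def2-SVP in the gas phase, with each barrier counted from the complex of the two partners, wherever nothing else is named. Along the path the bonds change in one stage.

Where does the transition state lie? The transition state comes at 40% of the stretch of the path in which the bonds change. Its optimised structure is exo, with the carbonyl of the trifluoroacetyl group s-cis to the reacting double bond C6-C2. How high is that saddle point? The calculation assigns it a barrier of 6.3 kcal/mol above the complex of the two partners, in electronic energy at B3LYP-D3(BJ)/def2-SVP in the gas phase, alongside a barrier of 7.6 kcal/mol above the complex of the two partners, in electronic energy at ωB97M-V/def2-TZVP//B3LYP-D3(BJ)/def2-SVP in the gas phase.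

Do C1-C6 and N5-C2 change together or one after the other? Along the path C1-C6 lags behind N5-C2. At which place in the stretch is each of the two bonds half changed? N5-C2 is half changed at 40% of the stretch of the path in which the bonds change, and C1-C6 is half changed at 74% of that stretch. How far have the two forming bonds come at the transition state? Early or late is judged here by the bond orders: on average the two forming bonds have come 32% of their way at the transition state (early under 40%, late over 60%), which makes it early; the place on the way, in per cent of the stretch, is a second measure.

Now look at C1 and N5: 51% of the way along the stretch of the path in which the bonds change, the electronic energy at B3LYP-D3(BJ)/def2-SVP in the gas phase lies 4.8 kcal/mol above the complex of the two partners; C1-C6 measures 2.60 Å (bond order 0.22), N5-C2 measures 1.69 Å (0.71). Look once more at the same two atoms, C1 and N5: 100% of the way along that stretch, the energy lies at -22.0 kcal/mol; C1-C6 measures 1.65 Å (bond order 0.87), N5-C2 measures 1.47 Å (0.96).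

The point at 100% of that stretch is not the path's end: its energy stands 8.2 kcal/mol above the minimum at the product end of the path. The step has a reaction energy of -30.2 kcal/mol between the minima at the two ends of the path, in electronic energy at B3LYP-D3(BJ)/def2-SVP in the gas phase.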